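How high is the barrier for the step `C=[C:6]([CH:2]=[C:8](C)C)[N:1](C)N>>C=[C:6]1[CH-:2][C:8](C)(C)[N@@+:1]1(C)N`, and what does its transition state look like?

Begin with what the forecaster could see: the two structures, the bonds that change and the question asked. No number from the calculation was in view. Let us read the drawings together. In the reactant, N1 carries a methyl group and an amino group and is joined to C6. C6 carries a methylene end and is joined to C2, and C2 is double-bonded to C8, which carries two methyl groups. N1-C8 forms, and C8-C2 drops to a single bond. The product as drawn holds a four-membered ring. Its nitrogen N1 bears a formal positive charge, and C2 bears a formal negative one.

From these drawings the forecaster reasoned that the step would be hard. It argued that pulling N1 toward C8 would squeeze the ring angles and exact a heavy price. It judged C8 a poor electrophile for a neutral nitrogen because of the two methyl groups. It thought the lone pair on N1 would be tied up toward C6 and the methylene end. The forecaster assumed that separating the charges would be costly and that the product would lie well above the reactant. The forecaster concluded that the transition state should be late and look much like the product. It guessed a figure for the barrier and a length for N1-C8 from that picture.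

Now let us turn to the calculation, starting with the energies. Energies are given in electronic energy at ωB97M-V/def2-TZVP//B3LYP-D3(BJ)/def2-SVP in the gas phase, unless something else is named, and a barrier is counted from the minimum at the reactant end of the path. The two ends of the path are separated by a reaction energy of 51.5 kcal/mol in electronic energy between the minima at the two ends of the path at ωB97M-V/def2-TZVP//B3LYP-D3(BJ)/def2-SVP in the gas phase. The ring closure itself has a barrier in electronic energy above the minimum at the reactant end of the path at ωB97M-V/def2-TZVP//B3LYP-D3(BJ)/def2-SVP in the gas phase that comes to 58.9 kcal/mol. The blind forecast of 42.0 kcal/mol for the barrier in electronic energy above the minimum at the reactant end of the path at ωB97M-V/def2-TZVP//B3LYP-D3(BJ)/def2-SVP in the gas phase was 16.9 kcal/mol too low. As for the course of the step, the path runs in one stage.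

Next comes the new bond. The optimised structures have N1-C8 at 1.60 Å at the product end of the path and N1-C8 at 1.87 Å at the transition state. The forecast of 1.85 Å for N1-C8 was 0.02 Å too short, which counts as a hit.

For the rest of this answer, bond orders are Wiberg bond orders in the IAO basis and charges are IAO charges, at B3LYP-D3(BJ)/def2-SVP. What happens on the two atoms of the new bond? The nitrogen shows -0.10 e on N1 at the reactant end of the path and 0.04 e on N1 at the transition state. The carbon shows 0.04 e on C8 at the reactant end of the path and 0.19 e on C8 at the transition state.

And how far have the bonds come? The calculation shows a bond order of 0.57 for N1-C8, a bond order of 1.18 for C8-C2 and a bond order of 1.33 for C6-C2. N1-C8 stands at 68% of its change in bond order. The blind forecast that the transition state would be late holds: this is a late transition state.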